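Let us begin, marker in hand, with what sits around the reacting atoms in the step as drawn: `COC(=O)O[C@H]1C[C@H:3]2[CH:4]=[N:5][C@:7]1(C)[N:6]=[N:1]2>>COC(=O)O[C@H]1C[CH:3]=[CH:4][N:5]=[C:7]1C.[N:1]#[N:6]`. C7 carries a methyl group and is joined to N5 and N6. C3 carries one hydrogen and is joined to N1 and C4. C4 and N5 share a double bond, so an imine links these two carbons. The ring carbon beside C7 bears the methoxycarbonyloxy group, and the ring carbon beside C3 is a methylene. Those two carbons are bonded to each other. N1 and N6 share a double bond and span C3 and C7 as a bridge. The main ring of the reactant has six atoms, and the bridge of two nitrogens across it makes the molecule bicyclic.

The step drawn here, read from left to right, is a retro-Diels-Alder loss of dinitrogen from the bicyclic adduct of an azine and an alkene.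

Now we read the two sides of the arrow against each other. C7-N6 and N1-C3 break, and N1 and N6 leave as dinitrogen, drawn with a triple bond. In the ring that stays, C7-N5 rises to a double bond, C3-C4 rises to a double bond, and C4-N5 drops to a single bond. That ring still carries the methyl group on C7 and the methoxycarbonyloxy group on the carbon beside it. So two bonds are cut, and they sit on carbons with different neighbours. That difference is where we can begin to reason from the drawing alone.

The forecaster reasoned that stretching C7-N6 would build electron density at a tertiary centre. It argued that the neighbouring nitrogen lone pair and pi system would stabilise that centre further. At C3 one would expect an aza-allylic kind of stabilisation on stretching N1-C3, and the forecaster judged that it would be weaker. The forecaster concluded that C7-N6 would change ahead of N1-C3. It expected no intermediate, since the second bond should collapse once the first was well stretched and dinitrogen pulled away. The path should then run in a single stage. The forecaster judged that the transition state would be central. The forecaster reasoned from bicyclic azo compounds that give a conjugated diene, and it guessed a figure for the barrier.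

Now we let the calculation speak, and we walk the path from the reactant end toward the product end. What follows is electronic energy at B3LYP-D3(BJ)/def2-SVP in the gas phase wherever nothing else is named, with each barrier counted from the minimum at the reactant end of the path. By bond order is meant the Wiberg bond order in the IAO basis, by charge the IAO charge.

Where along the path does the saddle point lie? The transition state comes at 26% of the stretch of the path in which the bonds change. The blind forecast that the transition state would be central does not hold: judged by how far the bond changes have come, the transition state is early.

How tall is the climb to that saddle point? The calculation finds a 6.7 kcal/mol barrier in electronic energy above the minimum at the reactant end of the path at B3LYP-D3(BJ)/def2-SVP in the gas phase. Beside it stands a 10.2 kcal/mol barrier in electronic energy above the minimum at the reactant end of the path at ωB97M-V/def2-TZVP//B3LYP-D3(BJ)/def2-SVP in the gas phase. As for the height, the blind forecast of 28.0 kcal/mol for the barrier in electronic energy above the minimum at the reactant end of the path at B3LYP-D3(BJ)/def2-SVP in the gas phase was 21.3 kcal/mol too high.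

Next we take up the two cut bonds, one against the other. Do C7-N6 and N1-C3 go one after the other, or do they go as a pair? At the saddle point itself, at the transition state, N1-C3 and C7-N6 are about equally far along. Taking each bond on its own, C7-N6 reaches half of its change at 34% of the stretch of the path in which the bonds change, and N1-C3 reaches half of its change at 33% of that stretch. On the sequence, the blind forecast that C7-N6 would change before N1-C3 along the path does not hold: along the path N1-C3 and C7-N6 change together.

Past the saddle point we keep watching the same two bonds, with the energy written up beside them. 48% into the stretch of the path in which the bonds change, the electronic energy at B3LYP-D3(BJ)/def2-SVP in the gas phase stands at 0.2 kcal/mol below the minimum at the reactant end of the path; C7-N6 is 2.02 Å long (bond order 0.28), N1-C3 is 2.07 Å long (0.28).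

In how many stages does all of this run? The blind forecast that the path would run in one stage holds: along the path the bonds change in one stage.

We take one more look at the two bonds, this time near the close of the stretch. 96% into the stretch of the path in which the bonds change, the electronic energy at B3LYP-D3(BJ)/def2-SVP in the gas phase stands at 22.1 kcal/mol below the minimum at the reactant end of the path; C7-N6 is 2.42 Å long (bond order 0.06), N1-C3 is 2.56 Å long (0.05). At 96% of that stretch the path is not yet at its end: the energy there lies 12.9 kcal/mol above the minimum at the product end of the path. The step as a whole comes with a reaction energy of -35.0 kcal/mol in electronic energy between the minima at the two ends of the path at B3LYP-D3(BJ)/def2-SVP in the gas phase.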